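Ethyl member: `CC/[CH:6]=[N+:4](/C)[O-:8].FC(F)(F)[C:5]#[CH:9]>>CC[C@@H:6]1[N:4](C)[O:8][CH:9]=[C:5]1C(F)(F)F`
Cyano member: `C/[N+:4]([O-:8])=[CH:6]/C#N.FC(F)(F)[C:5]#[CH:9]>>C[N:4]1[O:8][CH:9]=[C:5](C(F)(F)F)[C@@H:6]1C#N`
Each of the two reactions drawn here, read from left to right, is a 1,3-dipolar cycloaddition of a nitrone to an alkyne.

Same in both: the alkyne, a terminal one with the trifluoromethyl group on C5 and a hydrogen on C9, and the core of the nitrone, where N4 carries a methyl group and O8 and is double-bonded to C6. N4 has the formal plus charge, O8 the formal minus. C6 carries one hydrogen and the group that differs. The bond changes are shared too: one account covers the ethyl member and the cyano member. Two bonds form: C6-C5 joins the nitrone carbon to the alkyne carbon bearing the trifluoromethyl group, and O8-C9 joins the nitrone oxygen to the alkyne carbon bearing hydrogen. No bond breaks as drawn. C6-N4 drops to a single bond, and C5-C9, a triple bond in the alkyne, is a double bond in the product. The changed group sits on C6: an ethyl group in the ethyl member, a cyano group in the cyano member. It stands directly on an atom of a new bond. Each product is a neutral five-membered ring of N4, O8, C9, C5 and C6, with the methyl group on N4, the trifluoromethyl group on C5, and on C6 the varied group beside one hydrogen.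

The kind of energy and the level stay the same throughout: electronic energy, at B3LYP-D3(BJ)/def2-SVP; the energies in both media rest on the geometries optimised in the gas phase; at 1.0 kcal/mol or less a gap counts as too close to call; the two barriers have the same kind of zero: the separated molecules.

For the ethyl member the barrier in the gas phase is 2.3 kcal/mol, for the cyano member it is 6.1 kcal/mol: the ethyl member has the lower barrier, by 3.8 kcal/mol.

The barriers in a conductor-like polarizable continuum model of toluene are 4.1 kcal/mol for the ethyl member and 7.9 kcal/mol for the cyano member: the two lie 3.8 kcal/mol apart, and the ethyl member has the lower barrier.

With the change of medium the ethyl member's barrier moves by +1.8 kcal/mol and the cyano member's by +1.8 kcal/mol; the gap, the cyano member's barrier less the ethyl member's, stays at +3.8 kcal/mol: unchanged to the tenth.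

Over 266 counted pairs, made of 274 reactions of this class, the median size of a barrier's move is 2.2 kcal/mol, that of a gap's move 0.2 kcal/mol; 0.4 kcal/mol or less is the move of eight gaps in ten; of the 183 pairs whose gap is called in the gas phase, the order in the conductor-like model of toluene is the same in 173, the reverse in none and too close to call in 10; this pair is among those counted.

Turning to a further pair of the class, the gap in the gas phase carries over to the conductor-like model of toluene as it is, within 0.4 kcal/mol in eight cases of ten; a barrier by itself moves by 2.2 kcal/mol in the median, at least twice as far as a gap (0.2 kcal/mol); the 0.4 kcal/mol comes from the spread of the gaps' moves and says nothing of the error of the continuum model.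

For this pair the gap's move is 0.0 kcal/mol: within the 0.4 kcal/mol that covers eight cases of ten; the pair's order holds: the ethyl member has the lower barrier in the gas phase and in the conductor-like model of toluene.

How often such an estimate holds was counted on some computed cases of the class; for further cases it may hold less often.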